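`O=c1o[cH:3][cH:7][cH:4][cH:9]1.CC(=O)N(C)[C:6](C)=[CH2:2]>>CC(=O)N(C)[C@@:6]1(C)[C@H:3]2OC(=O)[C@H:9]([CH:4]=[CH:7]2)[CH2:2]1`

`O=c1o[cH:3][cH:7][cH:4][cH:9]1.C[C:6](C)=[CH2:2]>>C[C:6]1(C)[C@H:3]2OC(=O)[C@H:9]([CH:4]=[CH:7]2)[CH2:2]1`

The two reactions drawn here belong to one class: read from left to right, each is a Diels-Alder reaction of a 2-pyrone with an alkene.

The same diene partner, `O=c1o[cH:3][cH:7][cH:4][cH:9]1`, enters both the acetyl(methyl)amino member and the methyl member. Its ring has six atoms: the ring oxygen, the carbonyl carbon and four other carbons. Within that ring, C3 is bonded to the ring oxygen and C9 to the carbonyl carbon, and the chain C3, C7, C4, C9 forms the diene. In the alkene partner of each member, C2 is an unsubstituted methylene end and C6 carries at least one methyl group.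

In both members two bonds form, C9-C2 and C3-C6, and no bond breaks. C9-C4 drops to a single bond, C7-C3 drops to a single bond, C2-C6 drops to a single bond, and C4-C7 rises to a double bond.

The one group that is changed is the other substituent on C6: an acetyl(methyl)amino group, bonded through its nitrogen, in the acetyl(methyl)amino member, and a methyl group in the methyl member. It sits directly on a reacting atom, the one that gains the new bond to C3.

The products are `CC(=O)N(C)[C@:6]1(C)[CH2:2][C@H:9]2[CH:4]=[CH:7][C@@H:3]1OC2=O` for the acetyl(methyl)amino member and `C[C:6]1(C)[CH2:2][C@H:9]2[CH:4]=[CH:7][C@@H:3]1OC2=O` for the methyl member. Each is a bridged bicyclic lactone with C3 and C9 as bridgeheads, joined by three bridges of two atoms each: C7 and C4, the ring oxygen and the carbonyl carbon, and C2 and C6.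

The level and the medium stay the same throughout: B3LYP-D3(BJ)/def2-SVP, in the gas phase; the geometries come from B3LYP-D3(BJ)/def2-SVP for both kinds of energy, the harmonic frequencies from the same level; gaps of 1.0 kcal/mol or less are left uncalled; the two barriers have one kind of zero: the separated molecules; to get the zero-point-corrected energy, the harmonic vibrations' zero-point energy is added to the electronic energy. In electronic energy the barrier is 17.0 kcal/mol for the acetyl(methyl)amino member and 18.5 kcal/mol for the methyl member; the gap is 1.5 kcal/mol, and the lower barrier is the acetyl(methyl)amino member's. For the acetyl(methyl)amino member the barrier in the zero-point-corrected energy is 19.3 kcal/mol, for the methyl member it is 20.1 kcal/mol; with 0.8 kcal/mol between the two, the barriers are too close to call. The change from electronic energy to the zero-point-corrected energy moves the acetyl(methyl)amino member's barrier by +2.3 kcal/mol and the methyl member's by +1.6 kcal/mol; with its sign, as the methyl member's barrier less the acetyl(methyl)amino member's, the gap reads +1.5 kcal/mol and then +0.8 kcal/mol: a move of 0.7 kcal/mol. Among 178 counted pairs that 125 reactions of the class form, the median size of a barrier's move is 1.5 kcal/mol, that of a gap's move 0.1 kcal/mol; 0.2 kcal/mol or less holds for eight of ten gaps; the order that is called in electronic energy, in 128 pairs, stands in the zero-point-corrected energy in 126, is turned round in none and is too close to call in 2; this pair is among those counted. For a further pair of this class, the gap in electronic energy stands for the gap in the zero-point-corrected energy, give or take 0.2 kcal/mol in eight cases of ten; the barriers themselves move at least twice as far: 1.5 kcal/mol in the median against 0.1 kcal/mol; how true the harmonic treatment is lies outside these numbers. For this pair the gap's move is 0.7 kcal/mol: beyond the 0.2 kcal/mol of eight in ten; and the order that is called in electronic energy cannot be called in the zero-point-corrected energy.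

How often such an estimate holds was counted on some computed cases of the class; for further cases it may hold less often.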